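Start with the groups on the reacting atoms in `C[S:6][O:2][C@@H:3](Cc1ccccc1)[C:8]#[CH:4]>>C[S@@:6]([CH:4]=[C:8]=[CH:3]Cc1ccccc1)=[O:2]`. The step drawn here, read from left to right, is a [2,3]-sigmatropic rearrangement of a propargylic sulfenate to an allenyl sulfoxide. In the reactant, sulfur S6 carries a methyl group and a single bond to O2. O2 links it to C3, a stereocentre as drawn, which bears one hydrogen and a benzyl group. C3 is also attached to C8, the inner carbon of a terminal alkyne, and C4 at the other end of that triple bond carries one hydrogen. Across this chain, C4-S6 forms and C3-O2 breaks. At the saddle point, S6, O2, C3, C8 and C4 form a ring of five atoms. C8-C3 rises to a double bond, and so does O2-S6, while C4-C8, a triple bond in the reactant, is a double bond in the product. What is new in the product is a sulfoxide joined to an allene: S6, now the stereocentre as drawn, bears C4, and the allene ends in C4, with sulfur and one hydrogen, and C3, with the benzyl group and one hydrogen. On geometries from B3LYP-D3(BJ)/def2-SVP throughout: electronic energies in the gas phase, with barriers from the reactant at its lowest located minimum. At B3LYP-D3(BJ)/def2-SVP this step's barrier is 20.5 kcal/mol, at ωB97M-V/def2-TZVP 23.4 kcal/mol: a move by +2.9 kcal/mol. In its class the 138 steps computed alike have a median move of +1.5 kcal/mol; eight of ten are found in the span from -0.5 kcal/mol to +4.0 kcal/mol: this step lies inside that span. The allowance is larger than the size of the class's median move, +1.5 kcal/mol, and carries more weight; the barrier at ωB97M-V/def2-TZVP of a next step computed alike is estimated by its barrier at B3LYP-D3(BJ)/def2-SVP with the class's median added, give or take 2.5 kcal/mol: no fewer than eight of ten counted steps lay within the allowance. By themselves this step's two barriers differ by 2.9 kcal/mol; the sum with the median is 22.0 kcal/mol, 1.4 kcal/mol the distance left: within the allowance. This step is one of the 138 steps counted.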